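`CC(C)(C)[C:2]1=[CH:3][C@:7]2(Cl)[C:4](=O)[O:6][C@H:9]1[CH:8]=[CH:11]2>>O=[C:4]=[O:6].CC(C)(C)[c:2]1[cH:9][cH:8][cH:11][c:7](Cl)[cH:3]1`

`O=[C:4]1[O:6][C@H:9]2[CH:8]=[CH:11][C@:7]1(Cl)[CH:3]=[C:2]2c1ccccn1>>O=[C:4]=[O:6].Cl[c:7]1[cH:11][cH:8][cH:9][c:2](-c2ccccn2)[cH:3]1`

Read from left to right, both reactions drawn here are of one class: each is a retro-Diels-Alder loss of carbon dioxide from the bicyclic adduct of a 2-pyrone and an alkyne.

What stays the same in both reactions is the bridged core and the pair of bonds that break. In the tert-butyl member and the 2-pyridyl member alike, the reactant is a bicycle with bridgeheads C7 and C9. Three bridges join them: the alkene carbons C3 and C2, the alkene carbons C11 and C8, and the ester unit of C4 and O6. C4 carries the carbonyl oxygen and is bonded to C7, and O6 is bonded to C9. C7 bears a chlorine atom, while C3, C8, C9 and C11 each bear a hydrogen. Two bonds break, C7-C4 and C9-O6, and no bond forms between atoms that were apart.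

The one group that is changed stands on C2: a tert-butyl group in the tert-butyl member, and in the 2-pyridyl member a 2-pyridyl group, attached through its ring carbon next to nitrogen. C2 is an end of neither breaking bond. It is bonded directly to C9, one end of C9-O6, and stands two bonds from C7 by way of C3.

The products of each reaction are carbon dioxide, built from C4, O6 and the carbonyl oxygen, and a benzene ring made of C2, C3, C7, C11, C8 and C9, with chlorine on C7, the changed group on C2, and C3 between those two carbons.

The zero of both barriers is the reactant at its lowest located minimum; one set of geometries, from B3LYP-D3(BJ)/def2-SVP, serves both kinds of energy, and the harmonic frequencies come from there too; which barrier is the lower is said only for gaps over 1.0 kcal/mol; the numbers compared are barriers at B3LYP-D3(BJ)/def2-SVP in the gas phase; for the free energies every molecule counts as an ideal gas at 1 atm and 298.15 K.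

In electronic energy the barrier is 14.6 kcal/mol for the tert-butyl member and 15.9 kcal/mol for the 2-pyridyl member; the gap is 1.3 kcal/mol, and the lower barrier is the tert-butyl member's.

For the tert-butyl member the barrier in free energy is 12.7 kcal/mol, for the 2-pyridyl member it is 14.0 kcal/mol; the gap is 1.3 kcal/mol, and the lower barrier is the tert-butyl member's.

Going from electronic energy to free energy, the barrier of the tert-butyl member moves by -1.9 kcal/mol, that of the 2-pyridyl member by -1.9 kcal/mol: taken as the 2-pyridyl member's barrier less the tert-butyl member's, the gap is +1.3 kcal/mol before the change and after, the same to the tenth.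

Among 329 counted pairs that 247 reactions of the class form, the sizes of the moves have these medians: 1.9 kcal/mol for a barrier, 0.2 kcal/mol for a gap; for eight of ten gaps the move is 0.4 kcal/mol or less; of the 129 pairs whose gap is called in electronic energy, the order in free energy is the same in 103, the reverse in none and too close to call in 26; this pair is among those counted.

If a further pair of this class is in question, the estimate of the gap in free energy is the gap in electronic energy, to within 0.4 kcal/mol in eight cases of ten; the barriers themselves move at least twice as far: 1.9 kcal/mol in the median against 0.2 kcal/mol; the 0.4 kcal/mol comes from the spread of the gaps' moves and says nothing of the error of the harmonic treatment.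

The gap of this pair moves by 0.0 kcal/mol, which lies within the 0.4 kcal/mol that covers eight cases of ten; the tert-butyl member has the lower barrier in electronic energy and in free energy alike: the order holds.

How often such an estimate holds was counted on some computed cases of the class; for further cases it may hold less often.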